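The ring of atoms in which the bonds change has five members at the saddle point of this step, and the scheme shows which atoms they are: `FC(F)(F)[C:5]#[N+:9][O-:2].FC(F)(F)/[N:3]=[CH:6]/c1ccccc1>>FC(F)(F)[C:5]1=[N:9][O:2][C@H:6](c2ccccc2)[N:3]1C(F)(F)F`. The step drawn here, read from left to right, is a 1,3-dipolar cycloaddition of a nitrile oxide to an imine.

Take the left side one molecule at a time. The nitrile oxide `[O-:2][N+:9]#[C:5]C(F)(F)F` brings a chain of three reacting atoms: C5 is triple-bonded to N9, and N9 is single-bonded to O2. N9 carries the formal plus charge and O2 the formal minus charge. C5 carries a trifluoromethyl group as its one substituent, and N9 and O2 carry nothing beyond their neighbours in the chain. The imine `FC(F)(F)/[N:3]=[CH:6]/c1ccccc1` brings two reacting atoms, N3 and C6, joined by a double bond. N3 carries a second trifluoromethyl group, directly on the nitrogen. C6 carries a phenyl group and one hydrogen. Each partner therefore has a trifluoromethyl group on a reacting atom, and the phenyl group stands on the imine carbon.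

Now the bookkeeping, as any chemist does it on a scheme. Two bonds form. C5-N3 forms between the carbon of the nitrile oxide and the nitrogen of the imine. O2-C6 forms between the oxygen of the nitrile oxide and the carbon of the imine. As drawn, no bond breaks outright. C5-N9 drops to a double bond, and N3-C6 drops to a single bond. O2-N9 is drawn as a single bond on both sides of the arrow. The formal charges on N9 and O2 are gone from the right side.

The product `FC(F)(F)[C:5]1=[N:9][O:2][C@H:6](c2ccccc2)[N:3]1C(F)(F)F` holds a five-membered ring. Walk round it: C5 is double-bonded to N9, N9 is bonded to O2, O2 to C6, C6 to N3, and N3 back to C5. The ring thus contains one oxygen, two nitrogens and two carbons. C5 and N3 are neighbours in the ring, and each keeps its trifluoromethyl group. C6 now bears O2, N3, the phenyl group and the hydrogen, and it is drawn as a stereocentre with one defined configuration.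

How far have C5-N3 and O2-C6 come at the saddle point of this step?

How far a bond has come means the share that it has made of its change in Wiberg bond order between the path's two ends; energies are electronic, at B3LYP-D3(BJ)/def2-SVP, in the gas phase, counted from the complex of the two partners. The step has a barrier of 15.0 kcal/mol and a reaction energy of -25.8 kcal/mol. At the saddle point C5-N3 measures 1.99 Å (bond order 0.35) and O2-C6 measures 2.48 Å (bond order 0.17). The 35 steps of its class, computed alike, have a median of 24% for how far the two forming bonds have come at the saddle point, and eight of ten lie between 20% and 27%; here it is 26% on the mean: this step lies at the upper edge of that span, within a point of its end. Of these steps the half with a reaction energy of -33.2 kcal/mol or under has its saddle points at a median of 23%, the other half at 25%: in this class the bonds have come less far at the saddle points of the more downhill steps; this step is of the less downhill half. Three classes computed alike, in the order of their median reaction energies, each with that median and with the median of how far the bonds have come at its saddle points: a 1,3-dipolar cycloaddition of a carbonyl oxide to an alkene, 66 steps: -52.5 kcal/mol, 21%; this step's class, 35 steps: -33.2 kcal/mol, 24%; a 1,5-electrocyclisation of a vinyldiazo compound to a 3H-pyrazole, 73 steps: -2.4 kcal/mol, 41%. Eight of ten or more of the steps of this step's class keep within 4 points of its median; allow for as much on a next step of the class; less far the more downhill that next step is. B3LYP-D3(BJ)/def2-SVP puts this step's reaction energy too high: on the same geometries ωB97M-V/def2-TZVP gives -34.6 kcal/mol. At ωB97M-V/def2-TZVP the median reaction energy for this step's class would be about -41 kcal/mol in place of -33.2 kcal/mol. At ωB97M-V/def2-TZVP the median reaction energy for the 1,5-electrocyclisation of a vinyldiazo compound to a 3H-pyrazole would be about -9 kcal/mol in place of -2.4 kcal/mol.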